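`COC(=O)[N-:9][N+:1](C)=[CH2:6].c1ccc([C:4]#[CH:5])nc1>>COC(=O)[N:9]1[N:1](C)[CH2:6][C:4](c2ccccn2)=[CH:5]1`

`COC(=O)[N-:9][N+:1](C)=[CH2:6].COC[C:4]#[CH:5]>>COC[C:4]1=[CH:5][N:9](C(=O)OC)[N:1](C)[CH2:6]1`

The pair shown is made of two reactions of a single class: each time, from left to right as drawn, a 1,3-dipolar cycloaddition of an azomethine imine to an alkyne.

What stays the same in both reactions is the azomethine imine on the left-hand side: C6 is a methylene carbon doubly bonded to N1, N1 bears a methyl group and the formal positive charge, and N9, bonded to N1, bears a methoxycarbonyl group and the formal negative charge. Its partner on the left-hand side is in each case a terminal alkyne, with C4 triply bonded to C5 and a hydrogen on C5. The right-hand side of each reaction is a single molecule built on a five-membered ring with two adjacent nitrogen atoms. That ring runs N9, N1, C6, C4, C5 and back to N9, and it carries neither formal charge. Two bonds form: C6-C4 and N9-C5. No bond is gone entirely; C6-N1 drops to a single bond, and C4-C5, triple on the left-hand side, is a double bond on the right-hand side.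

The one group that is changed stands on C4. In the 2-pyridyl member it is a pyridine ring, bonded to C4 through the ring carbon next to the ring nitrogen; in the methoxymethyl member it is a methylene carbon bearing a methoxy group. On either side of each reaction this group stands directly on an atom whose bonds change: on the left-hand side on the alkyne carbon C4, on the right-hand side on the ring carbon C4, which is bonded to C6 and doubly bonded to C5.

A reaction energy is, for both members, the difference between the separate, relaxed molecules of the two sides, left-hand side subtracted from right-hand side; structures are not part of the comparison: reactants and products are those optimised at B3LYP-D3(BJ)/def2-SVP for both levels; which member has the lower, that is the more negative, reaction energy is said only for differences above 1.0 kcal/mol; what is compared throughout is the electronic reaction energy in the gas phase.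

At M06-2X/def2-TZVP the 2-pyridyl member shows a reaction energy of -64.4 kcal/mol, the methoxymethyl member one of -65.5 kcal/mol; the two differ by 1.1 kcal/mol, with the methoxymethyl member the lower.

At ωB97M-V/def2-TZVP, -66.9 kcal/mol is computed as the reaction energy of the 2-pyridyl member, -69.0 kcal/mol as that of the methoxymethyl member: a difference of 2.1 kcal/mol, and the methoxymethyl member lies lower.

On paper, the methoxymethyl member's reaction forwards and the 2-pyridyl member's backwards add up to an exchange, whose energy is the methoxymethyl member's reaction energy less the 2-pyridyl member's.

From M06-2X/def2-TZVP to ωB97M-V/def2-TZVP, -2.5 kcal/mol is the shift of the 2-pyridyl member's reaction energy and -3.5 kcal/mol that of the methoxymethyl member's: the difference goes from -1.1 kcal/mol to -2.1 kcal/mol, a change of 1.0 kcal/mol.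

For 263 counted pairs from 257 reactions of the class, a reaction energy shifts by 3.2 kcal/mol in the median, a difference by 0.3 kcal/mol (sizes only); eight in ten differences change by 0.6 kcal/mol at most; a lower member can be named at M06-2X/def2-TZVP in 212 pairs: at ωB97M-V/def2-TZVP the same member is lower in 202, the other in none, and the call is too close in 10; this pair was itself counted for the class.

On a further pair from this class, the difference at M06-2X/def2-TZVP serves as the estimate at ωB97M-V/def2-TZVP, to within 0.6 kcal/mol eight times out of ten; in 202 of the 212 ranked pairs the lower member stays the same; a difference changes by 0.3 kcal/mol in the median, a reaction energy on its own shifts by 3.2 kcal/mol: at least twice as much; the counts compare one setting with the other and give no verdict on either level.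

Carried over unchanged, this pair's difference would be off by 1.0 kcal/mol, outside the 0.6 kcal/mol allowed; at M06-2X/def2-TZVP as at ωB97M-V/def2-TZVP, the lower reaction energy belongs to the methoxymethyl member.

How often such an estimate holds was counted on some computed cases of the class; for further cases it may hold less often.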